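In `N#[C:3][CH2:5]/[N:2]=[N:7]/N>>N#[C:3][N:7](N)[N:2]=[CH2:5]`, N7-C3 forms. In the same step C5-C3 breaks. Steps of two public data sets, computed anew, with the same pattern of forming, breaking and order-changing bonds between the same elements make up its class. The reaction as drawn has one reactant and one product, so the step is a rearrangement of a single molecule, and neither structure carries a formal charge. The reactant is an unbranched chain of six heavy atoms, a triazene that carries a cyanomethyl group on N2. Read along the chain, an unlabelled nitrile nitrogen is triple-bonded to C3, C3 is singly bonded to the methylene carbon C5, C5 is singly bonded to N2, N2 is double-bonded to N7, and N7 carries an amino group. C5 bears two hydrogen atoms; N2 and N7 bear none. The nitrile nitrogen and the amino nitrogen take part in no bond that changes, and the four hydrogen atoms stay on the atoms that bear them in the reactant. In the reactant C3 and N7 stand three bonds apart, along the path through C5 and N2. N2 has C5 and N7 as its neighbours in both structures, and its two bonds to them are the ones that change order: C5-N2 rises to a double bond, and N7-N2 drops to a single bond. C3 keeps its triple bond to the nitrile nitrogen. At the saddle point the reacting atoms C3, C5, N2 and N7 form a ring of four atoms. New in the product are the cyano group on N7, which now bears that group, the amino group and N2, and a methylene end at C5, double-bonded to N2. Geometries from B3LYP-D3(BJ)/def2-SVP; on them electronic energies in the gas phase, barriers from the minimum at the reactant end of the path. At B3LYP/def2-SVP this step's barrier is 72.7 kcal/mol, at B3LYP-D3(BJ)/def2-SVP 72.1 kcal/mol: a move by -0.6 kcal/mol. For that change the class's median is -0.5 kcal/mol over 30 steps computed alike; eight of ten lie between -1.1 kcal/mol and +0.3 kcal/mol; this step lies inside that span. Between B3LYP/def2-SVP and B3LYP-D3(BJ)/def2-SVP the class's median move is small, -0.5 kcal/mol: on a next step of this class computed alike it is the allowance that counts: 0.8 kcal/mol around the barrier at B3LYP/def2-SVP with the median added, as in eight of ten or more of these steps. For this step too the sum came within the allowance: 72.2 kcal/mol, 0.1 kcal/mol from its barrier at B3LYP-D3(BJ)/def2-SVP; without the median added the miss is 0.6 kcal/mol; this step is itself among the 30 steps counted.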